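A: Start from the reactant as drawn, `C[Si](C)(C)/[CH:3]=[CH:8]/[O:9][CH2:6]/[CH:5]=[CH:2]/C`. C3 bears a trimethylsilyl group and C2 bears a methyl group. O9 links C8 to the methylene carbon C6.
B: Which bonds change on the way to `C[Si](C)(C)[C@H:3]([C@@H:2](C)[CH:5]=[CH2:6])[CH:8]=[O:9]`?
A: C3-C2 forms and O9-C6 breaks. C8-O9 rises to a double bond, as does C6-C5. C3-C8 drops to a single bond, and C5-C2 drops to a single bond too. The reacting atoms make a ring of six atoms at the transition state, a chair.
B: What would one say about the climb from the structures alone?
A: The forecaster reasoned that the silyl group would stabilise developing negative character on the carbonyl fragment and would loosen the carbon-oxygen bond that breaks. It thought that the methyl group would encumber the new bond and would offset that help.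
B: And the energy of reaction?
A: The forecaster expected a release of energy from trading a carbon-carbon double bond for a carbonyl group. It reasoned that the silyl group's move to a saturated carbon and the terminal vinyl group would take a part of it back.
B: Then fix a convention.
A: For the energies, what follows is electronic energy at ωB97M-V/def2-TZVP on geometries from B3LYP-D3(BJ)/def2-SVP in the gas phase wherever nothing else is named, with each barrier counted from the reactant at its lowest located minimum. The saddle point stands at a barrier of 35.1 kcal/mol in electronic energy above the reactant at its lowest located minimum at ωB97M-V/def2-TZVP//B3LYP-D3(BJ)/def2-SVP in the gas phase.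
B: On that height, the blind forecast of 27.5 kcal/mol for the barrier in electronic energy above the reactant at its lowest located minimum at ωB97M-V/def2-TZVP//B3LYP-D3(BJ)/def2-SVP in the gas phase came out 7.6 kcal/mol too low.
A: Between the two sides lies a -13.0 kcal/mol reaction energy in electronic energy between the separate, relaxed molecules of the two sides at ωB97M-V/def2-TZVP//B3LYP-D3(BJ)/def2-SVP in the gas phase. The blind forecast of -19.0 kcal/mol for the reaction energy in electronic energy between the separate, relaxed molecules of the two sides at ωB97M-V/def2-TZVP//B3LYP-D3(BJ)/def2-SVP in the gas phase came out 6.0 kcal/mol too low.
B: Now change the kind of energy.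
A: With the vibrational ground level included, going from electronic energy to electronic energy with zero-point energy at B3LYP-D3(BJ)/def2-SVP in the gas phase lowers the barrier, counted from the reactant at its lowest located minimum, by 1.4 kcal/mol. One kind further, going from electronic energy to enthalpy at B3LYP-D3(BJ)/def2-SVP in the gas phase lowers the barrier, counted from the reactant at its lowest located minimum, by 1.9 kcal/mol. For the free energy the calculation has a barrier of 35.5 kcal/mol in free energy (harmonic, 1 atm) above the reactant at its lowest located minimum at ωB97M-V/def2-TZVP//B3LYP-D3(BJ)/def2-SVP in the gas phase. Treating the low modes differently leads to a barrier of 34.7 kcal/mol in free energy (low modes after Grimme, 1 atm) above the reactant at its lowest located minimum at ωB97M-V/def2-TZVP//B3LYP-D3(BJ)/def2-SVP in the gas phase.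
B: And the standard state?
A: The standard state of a free energy for dissolved species is a fixed concentration of one mole per litre in place of a fixed pressure. Quoted that way, this step has a barrier of 34.7 kcal/mol in free energy (low modes after Grimme, 1 M) above the reactant at its lowest located minimum at ωB97M-V/def2-TZVP//B3LYP-D3(BJ)/def2-SVP in the gas phase.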